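Which bonds have to be made, and which double bonds have to give way to single bonds, between the labelled atoms of `CC(=O)[N-:2]/[N+:5](C)=[N:3]/C.C[Se][CH:9]=[CH2:7]>>C[Se][C@@H:9]1[N:3](C)[N:5](C)[N:2](C(C)=O)[CH2:7]1`? The step drawn here, read from left to right, is a 1,3-dipolar cycloaddition of an azimine to an alkene. Two bonds form: N3-C9 and N2-C7. N3-N5 drops to a single bond, and C9-C7 drops to a single bond. The connections elsewhere in the drawing stay as they are. The azimine `C/[N:3]=[N+:5](\C)[N-:2]C(C)=O` is an open chain of three nitrogen atoms, with N5 in the middle and N2 and N3 at its ends. N5 carries a methyl group and the formal positive charge, and it is joined to N3 by the double bond. N3 carries a methyl group of its own. N2 carries the formal negative charge and an acetyl group, attached through the carbonyl carbon. The alkene `[CH2:7]=[CH:9][Se]C` has two different ends. C9 carries one hydrogen and a methylseleno group, attached through selenium, while C7 is a methylene end with two hydrogens. The drawn pairing joins N3, the methyl-bearing end of the chain, to C9, the carbon bearing selenium, and N2, the acetyl-bearing end, to C7. N5 and its methyl group take on no new bond. The transition state of this step has the exo shape. The product `C[Se][C@H:9]1[CH2:7][N:2](C(C)=O)[N:5](C)[N:3]1C` holds a new saturated five-membered ring of three nitrogen atoms and two carbon atoms, and no formal charge remains on N2 or N5. In this ring C9 is a stereocentre, drawn with one configuration, and bears the methylseleno group and one hydrogen. Gas phase, electronic energies, barriers from the separated molecules; the geometries come from B3LYP-D3(BJ)/def2-SVP. From B3LYP/def2-SVP to B3LYP-D3(BJ)/def2-SVP this step's barrier goes from 15.6 kcal/mol to 5.2 kcal/mol: by -10.4 kcal/mol. That move has a median of -10.3 kcal/mol in its class (154 steps computed alike) and runs from -11.6 kcal/mol to -8.5 kcal/mol in eight of ten: this step lies inside that span. Add the class's median to a barrier at B3LYP/def2-SVP: in eight of ten or more of these steps the sum lay within 1.8 kcal/mol of the barrier at B3LYP-D3(BJ)/def2-SVP; on a next step of the class allow for as much. Held against this step: the sum, 5.3 kcal/mol, lies 0.1 kcal/mol from the barrier at B3LYP-D3(BJ)/def2-SVP, 5.2 kcal/mol: inside the allowance. This step's barrier is better taken from ωB97M-V/def2-TZVP, which on the same geometries gives 12.6 kcal/mol.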